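`C[CH2:6][CH2:8][CH:3]1CO[CH2:4]1`

Three bonds have to break and one has to form. C6-H6 breaks, C8-C3 breaks and C4-H4 breaks, while H6-H4 forms as the bond of a hydrogen molecule. The starting material is `C[CH2:6][CH2:8][CH:3]1CO[CH2:4]1`, a four-membered ring of three carbons and one oxygen that carries a propyl chain on C3, and its reacting atoms are labelled as in `C[CH2:6][CH2:8][CH:3]1CO[CH2:4]1`. C8 is the methylene carbon that ties the chain to the ring, C6 is its neighbour in the chain, and C4 is the ring carbon between C3 and the oxygen. When the chain is cut off, C6-C8 rises to a double bond and the chain leaves as `[CH2:8]=[CH:6]C`. Within the ring, C3-C4 rises to a double bond, which leaves `[CH:3]1=[CH:4]OC1`, and the two hydrogens depart as `[H][H]`. One molecule thus gives three. At the saddle point the reacting atoms H6, C6, C8, C3, C4 and H4 form a ring of six atoms.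

The structures say which bonds change; they say nothing about the price. How high is the barrier of a step that gives up three bonds for one new bond and two double bonds? How much does that number move when the energy is taken again at other levels, on the structures that the first level located? A convention is needed here: the level is B3LYP-D3(BJ)/def2-SVP in the gas phase and the energies are given in electronic energy, unless something else is named; a barrier is counted from the minimum at the reactant end of the path.

For the geometry's own level the calculation gives a barrier in electronic energy above the minimum at the reactant end of the path at B3LYP-D3(BJ)/def2-SVP in the gas phase that comes to 95.1 kcal/mol. The products lie above the reactant, and the calculation gives a reaction energy in electronic energy between the minima at the two ends of the path at B3LYP-D3(BJ)/def2-SVP in the gas phase that comes to 59.7 kcal/mol.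

The level closest to it in name comes next. For the climb the single points give a barrier in electronic energy above the minimum at the reactant end of the path at B3LYP/def2-SVP//B3LYP-D3(BJ)/def2-SVP in the gas phase that comes to 95.9 kcal/mol. As for the shift, set against B3LYP-D3(BJ)/def2-SVP, B3LYP/def2-SVP//B3LYP-D3(BJ)/def2-SVP moves the barrier, counted from the minimum at the reactant end of the path, by 0.7 kcal/mol, which counts as about the same, both in electronic energy in the gas phase. Between the ends of the path the calculation gives a reaction energy in electronic energy between the minima at the two ends of the path at B3LYP/def2-SVP//B3LYP-D3(BJ)/def2-SVP in the gas phase that comes to 56.8 kcal/mol.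

The remaining level differs from the geometry's own in two parts of its name. What does it make of the same saddle point? Here the calculation gives a barrier in electronic energy above the minimum at the reactant end of the path at M06-2X/def2-TZVP//B3LYP-D3(BJ)/def2-SVP in the gas phase that comes to 101.0 kcal/mol. For the two ends of the path it gives a reaction energy in electronic energy between the minima at the two ends of the path at M06-2X/def2-TZVP//B3LYP-D3(BJ)/def2-SVP in the gas phase that comes to 58.8 kcal/mol. As for the barrier's shift, set against B3LYP-D3(BJ)/def2-SVP, M06-2X/def2-TZVP//B3LYP-D3(BJ)/def2-SVP raises the barrier, counted from the minimum at the reactant end of the path, by 5.8 kcal/mol, both in electronic energy in the gas phase.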